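Which atoms of the two reactants become bonded in this step, and what stands at each of them? In `O=c1o[cH:4][cH:1][cH:5][cH:2]1.C[Se][CH:9]=[CH2:8]>>C[Se][C@H:9]1[C@@H:2]2C(=O)O[C@@H:4]([CH:1]=[CH:5]2)[CH2:8]1`, the ring oxygen sits on C4, the carbonyl carbon of the lactone sits on C2, the methylselanyl group sits on C9, and C8 is the methylene end of the alkene. The step drawn here, read from left to right, is a Diels-Alder reaction of a 2-pyrone with an alkene. The first reactant is an unsaturated lactone ring with one ring oxygen and a carbonyl group. Its partner is methyl vinyl selenide, whose alkene carbons are C9 and C8. The product is a bridged bicyclic lactone. Two new bonds form: C2-C9 closes between the carbon beside the carbonyl group and the carbon bearing selenium, and C4-C8 closes between the carbon bearing the ring oxygen and the methylene end. Each of C1-C4, C2-C5 and C9-C8 drops to a single bond, and C5-C1 rises to a double bond. C2 and C4 are the bridgeheads of the product, and three two-atom bridges link them: the carbonyl carbon with the ring oxygen, C5 with C1, and C9 with C8. C2, C4 and C9 are drawn as stereocentres in the product. Each reaction energy is taken between the separate, relaxed molecules of the two sides; electronic energies in the gas phase are used throughout; the two levels differ in how the energy is computed, not in the structures: the geometries are those of B3LYP-D3(BJ)/def2-SVP. The reaction energy of this step is -26.2 kcal/mol at M06-2X/def2-TZVP, -30.2 kcal/mol at ωB97M-V/def2-TZVP; the shift is -4.0 kcal/mol. Among the 317 steps counted for this class, the median shift is -4.1 kcal/mol, with eight of ten between -4.7 kcal/mol and -3.5 kcal/mol; this step, one of those counted, lies inside that span. For a further step of this class, its reaction energy at M06-2X/def2-TZVP less 4.1 kcal/mol stands for the one at ωB97M-V/def2-TZVP, with a margin of 0.6 kcal/mol, that span's farthest reach from its median; what the margin covers is the shift's spread among the counted steps, not the error of either level. For this step the rule yields -26.2 kcal/mol less 4.1 kcal/mol, that is -30.3 kcal/mol; the value computed at ωB97M-V/def2-TZVP is -30.2 kcal/mol, 0.1 kcal/mol away, inside the margin.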